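`Cl[C:5]([CH:4]=[C:10]=[O:7])=[O:8].FC(F)(F)[C:9]#[CH:3]>>FC(F)(F)[c:9]1[o:8][c:5](Cl)[cH:4][c:10](=[O:7])[cH:3]1`

`FC(F)(F)[C:5]([CH:4]=[C:10]=[O:7])=[O:8].FC(F)(F)[C:9]#[CH:3]>>FC(F)(F)[c:5]1[cH:4][c:10](=[O:7])[cH:3][c:9](C(F)(F)F)[o:8]1`

The two reactions drawn here belong to one class: read from left to right, each is a [4+2] cycloaddition of an alpha-oxoketene with an alkyne to a 4H-pyran-4-one.

In both members the alkyne is the same molecule: C9 and C3 are joined by a triple bond, C9 carries a trifluoromethyl group and C3 carries a hydrogen. The other reactant is in both members an alpha-oxoketene. Its C5 bears the carbonyl oxygen O8 and is bonded to C4, a carbon with one hydrogen; C4 is doubly bonded to the ketene carbon C10, which is doubly bonded to O7. Two bonds form: O8-C9 joins the carbonyl oxygen to the alkyne carbon with the trifluoromethyl group, and C10-C3 joins the ketene carbon to the alkyne carbon with the hydrogen. No bond breaks outright. Among the bonds already present, O8-C5 drops to a single bond, C5-C4 rises to a double bond, C4-C10 drops to a single bond and C9-C3 drops to a double bond. The one group that is changed stands on C5: a chlorine atom in the chloro member, a trifluoromethyl group in the trifluoromethyl member. C5 enters neither new bond; it is directly bonded to O8, an atom of the new bond O8-C9. Each product is a six-membered ring of O8, C5, C4, C10, C3 and C9, with O8 as the ring oxygen and O7 as a ketone oxygen on C10. The product of the chloro member has chlorine on C5, and the product of the trifluoromethyl member has a trifluoromethyl group on C5 and another on C9.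

A barrier means, for both members, the height above the separated molecules; two barriers that lie 1.0 kcal/mol or less apart count as too close to call; both media use one set of geometries, optimised in the gas phase; electronic energy and the level B3LYP-D3(BJ)/def2-SVP apply to every barrier here. In the gas phase, the chloro member has a barrier of 18.9 kcal/mol and the trifluoromethyl member one of 14.8 kcal/mol, a gap of 4.1 kcal/mol with the trifluoromethyl member as the lower. For the chloro member the barrier in a conductor-like polarizable continuum model of toluene is 20.2 kcal/mol, for the trifluoromethyl member it is 16.1 kcal/mol; the gap is 4.1 kcal/mol, and the lower barrier is the trifluoromethyl member's. The change from the gas phase to the conductor-like model of toluene moves the chloro member's barrier by +1.3 kcal/mol and the trifluoromethyl member's by +1.3 kcal/mol: taken as the trifluoromethyl member's barrier less the chloro member's, the gap is -4.1 kcal/mol before the change and after, the same to the tenth. Taking the counted pairs of the class together, 301 pairs of 218 reactions, by size, the median move is 1.4 kcal/mol for a barrier and 0.2 kcal/mol for a gap, and eight gaps of ten move by 0.4 kcal/mol or less; of the 196 pairs whose gap is called in the gas phase, the order in the conductor-like model of toluene is the same in 181, the reverse in none and too close to call in 15; this pair is among those counted. As for a further pair of this class, what the gap is in the gas phase serves as the estimate in the conductor-like model of toluene, and eight of ten stay within 0.4 kcal/mol of that; the barriers themselves move at least twice as far: 1.4 kcal/mol in the median against 0.2 kcal/mol; these numbers are on the change of medium alone, not on how true the continuum model is. Here the gap moves by 0.0 kcal/mol, which is within the allowance of 0.4 kcal/mol; the order of the two holds, with the trifluoromethyl member the lower in the gas phase as in the conductor-like model of toluene.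

How often such an estimate holds was counted on some computed cases of the class; for further cases it may hold less often.

The gas-phase barriers are better taken from ωB97M-V/def2-TZVP, which on the same geometries gives 26.4 kcal/mol for the chloro member and 22.8 kcal/mol for the trifluoromethyl member.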